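Question: for the ring closure `[O:1]=[CH2:3].COC(OC)/[CH:9]=[O+:2]\[O-:5]>>COC(OC)[C@H:9]1[O:1][CH2:3][O:5][O:2]1`, what would a reader of the structures alone say about the barrier, the two new bonds and the place of the transition state on the path, and what does the calculation say to each point?

On seeing the structures, the forecaster thought of a dipole adding across a double bond. The drawn structures carry a formal negative charge on the terminal oxygen O5 and a formal positive charge on the central oxygen O2. C9-O1 forms and O5-C3 forms, and no bond breaks, so a five-membered ring with three oxygens and two carbons closes. Partner A is `[CH2:3]=[O:1]`, which bears O1 and C3, and partner B is `COC(/[CH:9]=[O+:2]\[O-:5])OC`, which bears O2, O5 and C9.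

The forecaster reasoned that O5 would be the nucleophilic end of the dipole and that C3 would be an open, electrophilic carbon. The bond between these two atoms was therefore expected to be the shorter of the two at the saddle point. The forecaster judged O1 to be a weak nucleophile. It reasoned that the dimethoxymethyl group on C9 would shield that carbon and would slow the approach of O1. The contact between C9 and O1 was thus expected to remain the longer one.

For the energy, the forecaster argued that the dipole would be high in energy and that its partner would be small and open. It thought that the acetal group should add something to the climb, and it expected a barrier with a positive sign. Since both contacts should still be long and the dipole should be only slightly distorted, the forecaster concluded that the saddle point would come early.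

Now the calculation, geometry first. The optimised saddle point has C9-O1 measuring 2.40 Å at the transition state. On this contact, the forecast of 2.35 Å for C9-O1 is 0.05 Å shorter than the calculated value and counts as a hit. The other contact appears as O5-C3 measuring 2.26 Å. The forecast of 2.05 Å for O5-C3 is 0.21 Å shorter than the calculated value. For reference, the ring at its end shows C9-O1 measuring 1.41 Å at the product end of the path and O5-C3 measuring 1.41 Å.

How far have the two bonds come in bond order? A word on definitions: by bond order is meant the Wiberg bond order in the IAO basis, by charge the IAO charge, at B3LYP-D3(BJ)/def2-SVP. By this count, C9-O1 has covered 8% of the way to its product bond order at the transition state, and O5-C3 has covered 11% of the way to its product bond order. As a mean, the two forming bonds have made 9% of their change in bond order on average. Regarding the place of the saddle point on the path, the blind forecast that the transition state would be early holds: the transition state is early.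

What remains is the height of the saddle point. The convention is this: unless something else is named, an energy here is an electronic energy at ωB97M-V/def2-TZVP on geometries from B3LYP-D3(BJ)/def2-SVP in the gas phase, and a barrier is counted from the separated molecules. The ring closure itself comes with a reaction energy of -59.9 kcal/mol in electronic energy between the separate, relaxed molecules of the two sides at ωB97M-V/def2-TZVP//B3LYP-D3(BJ)/def2-SVP in the gas phase. A split of the energy at the saddle point into its parts is available: the 1.1 kcal/mol of electronic energy to distort partner A, the 5.9 kcal/mol of electronic energy to distort partner B and the electronic interaction energy of -17.5 kcal/mol between them add up to the barrier of -10.5 kcal/mol in electronic energy above the separated molecules at B3LYP-D3(BJ)/def2-SVP in the gas phase. With the larger basis set, one functional yields a barrier in electronic energy above the separated molecules at ωB97X-D/def2-TZVP//B3LYP-D3(BJ)/def2-SVP in the gas phase that comes to -4.5 kcal/mol. The reference method arrives at a barrier in electronic energy above the separated molecules at ωB97M-V/def2-TZVP//B3LYP-D3(BJ)/def2-SVP in the gas phase that comes to -7.0 kcal/mol. Set against this number, the blind forecast of 4.0 kcal/mol for the barrier in electronic energy above the separated molecules at ωB97M-V/def2-TZVP//B3LYP-D3(BJ)/def2-SVP in the gas phase lies 11.0 kcal/mol over the calculated value.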